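`N#CC[N:2]=[N+:4]=[N-:9].C/[CH:1]=[CH:7]/[N+](=O)[O-]`

Two bonds have to be made here, N2-C7 and N9-C1, and as drawn no bond has to be broken. The azide `N#CC[N:2]=[N+:4]=[N-:9]` carries a cyanomethyl group on N2, with N4 in the middle of the chain and N9 at its free end. The alkene `C/[CH:1]=[CH:7]/[N+](=O)[O-]` carries a methyl group on C1 and a nitro group on C7.

What comes out of joining these ends? N2 is linked to N9 through N4, and C7 is linked directly to C1, so the two new bonds close a ring. The product `C[C@H:1]1[N:9]=[N:4][N:2](CC#N)[C@@H:7]1[N+](=O)[O-]` has five ring atoms, with the nitro-bearing carbon next to the substituted nitrogen. In the drawn structures C7-C1 drops to a single bond, and N2-N4 drops to a single bond as well.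

What does the saddle point look like? There the reacting atoms N2, N4, N9, C1 and C7 form a ring of five atoms. This structure and the minima on both sides were optimised at B3LYP-D3(BJ)/def2-SVP in the gas phase; every other level named below is a single point on those geometries.

How high is the climb to that saddle point? A convention comes before any answer: energies are given in electronic energy at B3LYP-D3(BJ)/def2-SVP in the gas phase, unless something else is named, and a barrier is counted from the separated molecules. The optimised structures yield a 12.4 kcal/mol barrier in electronic energy above the separated molecules at B3LYP-D3(BJ)/def2-SVP in the gas phase. What is released on closing the ring? Across the step, the calculation finds a reaction energy of -30.6 kcal/mol in electronic energy between the separate, relaxed molecules of the two sides at B3LYP-D3(BJ)/def2-SVP in the gas phase.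

What does the other basis set with the same functional say? A single point gives an 11.5 kcal/mol barrier in electronic energy above the separated molecules at B3LYP-D3(BJ)/6-31G(d)//B3LYP-D3(BJ)/def2-SVP in the gas phase. As for the shift, set against B3LYP-D3(BJ)/def2-SVP, B3LYP-D3(BJ)/6-31G(d)//B3LYP-D3(BJ)/def2-SVP moves the barrier, counted from the separated molecules, by 0.9 kcal/mol, which counts as about the same, both in electronic energy in the gas phase. For the whole step this level has a reaction energy of -31.0 kcal/mol in electronic energy between the separate, relaxed molecules of the two sides at B3LYP-D3(BJ)/6-31G(d)//B3LYP-D3(BJ)/def2-SVP in the gas phase.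

And what of the remaining level, with another functional? Here the computed value is a 14.8 kcal/mol barrier in electronic energy above the separated molecules at M06-2X/6-31G(d)//B3LYP-D3(BJ)/def2-SVP in the gas phase. The step as a whole comes with a reaction energy of -37.0 kcal/mol in electronic energy between the separate, relaxed molecules of the two sides at M06-2X/6-31G(d)//B3LYP-D3(BJ)/def2-SVP in the gas phase. For the barrier, set against B3LYP-D3(BJ)/def2-SVP, M06-2X/6-31G(d)//B3LYP-D3(BJ)/def2-SVP raises the barrier, counted from the separated molecules, by 2.4 kcal/mol, both in electronic energy in the gas phase.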